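`C[C:1]([CH3:5])=[CH:4]/[C:8](C)=[N:3]/c1ccncc1>>C[C:1](=[CH2:5])/[CH:4]=[C:8](/C)[NH:3]c1ccncc1`

`CCC/[N:3]=[C:8](\C)[CH:4]=[C:1](C)[CH3:5]>>CCC[NH:3]/[C:8](C)=[CH:4]\[C:1](C)=[CH2:5]`

As drawn, from left to right, either reaction is a [1,5] sigmatropic shift of hydrogen from a methyl group, cis to the imine carbon and facing the lone pair of nitrogen, to the nitrogen of a 1-azadiene, giving a dienamine.

The 4-pyridyl member and the propyl member share one reacting skeleton. N3 is double-bonded to C8, C8 carries a methyl group and is singly bonded to C4, C4 carries one hydrogen and is double-bonded to C1, and C1 carries two methyl groups. One of these methyl groups is C5, and H5 is one of its three hydrogens. The bond changes are the same in both members: the H5-C5 bond breaks and the H5-N3 bond forms. In the same step, C5-C1 rises to a double bond, C4-C8 rises to a double bond, C1-C4 drops to a single bond and C8-N3 drops to a single bond. The one group that is changed stands on N3: the 4-pyridyl member has a 4-pyridyl group there, and the propyl member has a propyl group. This group sits directly on an atom that gains a bond, and its own bond to N3 stays in place. The 4-pyridyl group is a six-membered ring with one ring nitrogen, attached through the carbon opposite that nitrogen. The propyl group is an unbranched chain of three carbons, attached through an end carbon. In each product, N3 carries the former H5, the changed group and C8, and C5 is a terminal methylene carbon.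

Either member's barrier starts from the reactant at its lowest located minimum; all barriers here are electronic energies in the gas phase; a gap is called only where it is larger than 1.0 kcal/mol; one set of geometries, from B3LYP-D3(BJ)/def2-SVP, serves both levels. At B3LYP-D3(BJ)/def2-SVP one finds a barrier of 24.8 kcal/mol for the 4-pyridyl member and of 23.6 kcal/mol for the propyl member; between the two lies a gap of 1.2 kcal/mol, the propyl member being the lower. At B3LYP-D3(BJ)/def2-TZVP the barrier is 26.5 kcal/mol for the 4-pyridyl member and 25.2 kcal/mol for the propyl member: the two lie 1.3 kcal/mol apart, and the propyl member has the lower barrier. Set against B3LYP-D3(BJ)/def2-SVP, B3LYP-D3(BJ)/def2-TZVP moves the 4-pyridyl member's barrier by +1.7 kcal/mol and the propyl member's by +1.6 kcal/mol; the propyl member's barrier less the 4-pyridyl member's makes a gap of -1.2 kcal/mol before the change and of -1.3 kcal/mol after, a move of 0.1 kcal/mol. Over 188 counted pairs, made of 146 reactions of this class, 1.7 kcal/mol is the median size of a barrier's move and 0.3 kcal/mol that of a gap's; eight of ten gaps move by 0.9 kcal/mol or less; of the 106 pairs whose gap is called at B3LYP-D3(BJ)/def2-SVP, the order at B3LYP-D3(BJ)/def2-TZVP is the same in 96, the reverse in none and too close to call in 10; this pair is one of those counted. If a further pair of this class is in question, the gap at B3LYP-D3(BJ)/def2-SVP stands for the gap at B3LYP-D3(BJ)/def2-TZVP, give or take 0.9 kcal/mol in eight cases of ten; against a gap's 0.3 kcal/mol, a barrier's own median move is 1.7 kcal/mol: twice as much or more; what is counted is what the change of level does to a pair's gap, not the error of either level. With 0.1 kcal/mol, the move of this pair's gap lies within the allowance of 0.9 kcal/mol; the pair's order holds: the propyl member has the lower barrier at B3LYP-D3(BJ)/def2-SVP and at B3LYP-D3(BJ)/def2-TZVP.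

How often such an estimate holds was counted on some computed cases of the class; for further cases it may hold less often.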